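What can a drawing alone tell a reader? The forecaster saw the structures and the bonds that change; it saw no number of the calculation. The reaction as drawn is `c1(=O)[nH][cH:1][n:7]c2c(-c3c[nH]nc3)c(-c3ccc(cc3)F)sc12.C(=C)[CH2:3][Br:5]>>n1[nH]cc(-c2c3[n+:7]([CH2:3]C=C)[cH:1][nH]c(=O)c3sc2-c2ccc(cc2)F)c1.[Br-:5]`.

The drawing shows a displacement of halide from an alkyl halide by the ring nitrogen of a pyridine-type ring.

Read off the drawing, N7 sits in the six-membered ring between C1 and a ring-fusion carbon, and it carries no hydrogen. C3 is the methylene carbon of the allyl bromide, bonded to Br5 and to the vinyl group. N7-C3 forms and C3-Br5 breaks. In the product N7 carries the allyl group and a formal positive charge, and bromide is an anion.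

What height and what shape should this step have? The forecaster reasoned that two neutral partners would become a cation and an anion, with only their mutual attraction to pay for the separation. The forecaster expected the vinyl group to help and bromide to leave readily. It thought that the ring carbonyl would draw density away from N7. It also thought that the neighbouring pyrazolyl group would hinder the approach. The forecaster judged the barrier from the balance of these effects. The forecaster pictured a late transition state with the charges separated. It expected N7-C3 to be fairly short and C3-Br5 to be clearly stretched.

The energies and coordinates were computed with OrbMol v2, which is a neural network potential. The zero is the partners' complex, with gas-phase electronic energy, where nothing else is named.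

How high is the step, then? The calculation returns a barrier that comes to 34.6 kcal/mol. The blind guess of 23.0 kcal/mol for the barrier was 11.6 kcal/mol too low. The barrier comes from a single starting conformer.

The next question is how far the bonds have changed at the transition state. Here the charges and the Wiberg bond orders were computed with GFN2-xTB. The optimised structure shows an N7-C3 bond order of 0.38 in the transition structure, beside a C3-Br5 bond order of 0.40. Within the ring, the same structure has a C1-N7 bond order of 1.57.

And where has the charge gone? The substrate has given up charge at the transition state, and the allyl bromide has taken up charge at the saddle point.

What remains are the two lengths. For the new bond, the calculation returns N7-C3 measuring 1.48 Å at the end of the path and N7-C3 measuring 1.93 Å at the saddle. The forecast of 2.05 Å for N7-C3 proved 0.12 Å too long.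

The bond that breaks shows C3-Br5 of length 1.96 Å at the reactant end of the path and C3-Br5 measuring 2.67 Å in the transition state. The forecast of 2.55 Å for C3-Br5 lay 0.12 Å too short. The potential was built to copy ωB97M-V in def2-TZVPD.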